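Note to self: start with the drawing, `O=[C:8]=[CH:6]F.CO[C:9](OC)=[CH2:5]>>CO[C:9]1(OC)[C:8](=O)[C@@H:6](F)[CH2:5]1`. Fluorine and one hydrogen sit on C6, the ketene carbon next to C8, and C8 carries the ketene oxygen. Two methoxy groups sit on C9, and C5, at the other end of the alkene, is a methylene end.

As drawn, from left to right, this step is a [2+2] cycloaddition of a ketene with an alkene to a cyclobutanone.

Two new bonds link the two molecules: C6-C5 forms, and C8-C9 forms. On the ketene side, C6-C8 drops to a single bond. On the alkene side, C9-C5 drops to a single bond. C8 starts as the central carbon of two cumulated double bonds and ends as a ketone carbon in the four-membered ring, with C6 and C9 as its carbon neighbours. C9 ends up bonded to C8, C5 and both oxygens of its methoxy groups, with no hydrogen on it. C6 is a stereocentre in the product, drawn with one defined configuration, and its four different neighbours are fluorine, hydrogen, C5 and C8.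

The geometries are those optimised in the gas phase, and a solvent model enters by single-point energies on them; all barriers rest on electronic energies from B3LYP-D3(BJ)/def2-SVP; a barrier is counted from the separated molecules.

This step has a barrier of 13.0 kcal/mol in the gas phase and one of 12.2 kcal/mol in a conductor-like polarizable continuum model of toluene; that makes a shift of -0.8 kcal/mol.

Across the 79 steps counted in this class, this change of medium moves the barrier by -1.7 kcal/mol in the median; -3.1 kcal/mol to -0.9 kcal/mol covers eight of ten steps; this step belongs to those counted and lies above that span.

As for a further step of this class, the barrier in the gas phase less 1.7 kcal/mol serves as the estimate of the one in the conductor-like model of toluene, plus or minus 1.4 kcal/mol, the farthest that the span runs from its median; such a margin leaves the continuum model's own error aside; at 1.4 kcal/mol the margin is over half of the median's 1.7 kcal/mol: the rule says which way the barrier shifts rather than how far.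

Worked through for this step, 13.0 kcal/mol less 1.7 kcal/mol equals 11.3 kcal/mol, beside 12.2 kcal/mol computed in the conductor-like model of toluene, a distance of 0.9 kcal/mol, inside the margin; had nothing been taken off, only 0.8 kcal/mol would lie between the two: this step is served better without the rule; a step past the span's end nearer the median may still be inside the margin, which goes by the longer side.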